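Read from the drawing, the nitrile sulfide `CC(=O)[C:2]#[N+:1][S-:4]` carries an acetyl group on C2, and the nitrile `FC(F)(F)Oc1ccc([C:9]#[N:5])cc1` carries on C9 an aryl group, a benzene ring with a trifluoromethoxy group para to C9; the product is `CC(=O)[c:2]1[n:1][s:4][c:9](-c2ccc(OC(F)(F)F)cc2)[n:5]1`. As drawn, from left to right, this step is a 1,3-dipolar cycloaddition of a nitrile sulfide to a nitrile. The nitrile sulfide offers a chain of three labelled atoms: C2 is triple-bonded to N1, and N1 is bonded to S4. N1 bears a formal positive charge and S4 a formal negative charge. S4 is the end of the chain and carries no substituent. The nitrile offers two labelled atoms, C9 and N5, joined by a triple bond, and N5 is the end of the cyano group. Neither C2 nor C9 bears a hydrogen. The product is one molecule, drawn with no formal charges: a thiadiazole with a five-membered ring of two carbons, two nitrogens and one sulfur. Two bonds are new on the product side. C2-N5 forms, joining the carbon end of the nitrile sulfide to the nitrogen of the nitrile. S4-C9 forms, joining the sulfur end to the nitrile carbon. No connection between atoms is gone on the product side. C2-N1 and N5-C9, each drawn triple on the left, stand on the right as bonds of the ring. In the product, C2 stands between N1 and N5 with the acetyl group on it, and C9 stands between S4 and N5 with the aryl group on it. The geometries come from B3LYP-D3(BJ)/def2-SVP and stay the same at both levels; all energies are electronic energies in the gas phase; a reaction energy is the difference between the separate, relaxed molecules of the two sides. At B3LYP-D3(BJ)/def2-SVP this step's reaction energy is -55.1 kcal/mol; at B3LYP-D3(BJ)/def2-TZVP it is -51.2 kcal/mol, a shift of +3.9 kcal/mol. Over 61 counted steps of this class, the shift has its median at +3.3 kcal/mol; +2.6 kcal/mol to +4.0 kcal/mol holds eight of ten; this step, one of those counted, lies inside that span. For a further step of this class, the class's rule gives that step's reaction energy at B3LYP-D3(BJ)/def2-TZVP as the one at B3LYP-D3(BJ)/def2-SVP plus 3.3 kcal/mol, with a margin of 0.7 kcal/mol, as far as that span reaches from the median; what the margin covers is the shift's spread among the counted steps, not the error of either level. Applied to this step, the rule turns -55.1 kcal/mol into -51.8 kcal/mol (plus 3.3 kcal/mol), against -51.2 kcal/mol at B3LYP-D3(BJ)/def2-TZVP, a gap of 0.6 kcal/mol, inside the margin.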